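`Fc1ccc([C:6]#[N+:1][CH2-:2])cc1.COC(=O)C[C:9]#[CH:8]>>COC(=O)C[C:9]1=[CH:8][C:6](c2ccc(F)cc2)=[N:1][CH2:2]1`

`[CH:6]#[N+:1][CH2-:2].COC(=O)C[C:9]#[CH:8]>>COC(=O)C[C:9]1=[CH:8][CH:6]=[N:1][CH2:2]1`

Read from left to right, both reactions drawn here are of one class: each is a 1,3-dipolar cycloaddition of a nitrile ylide to an alkyne.

The single change: C6 holds a 4-fluorophenyl ring in the 4-fluorophenyl member and a plain hydrogen atom in the hydrogen member. That group stands directly on a reacting atom: C6 is one end of a new bond. In the 4-fluorophenyl member the fluorine is further off, on the ring carbon para to the one bonded to C6.

Now the molecules. Each ylide is a three-atom chain, C6, N1, C2, drawn with a triple bond from C6 to N1, a formal plus charge on N1 and a formal minus charge on the methylene carbon C2. Both members use one partner, a terminal alkyne. C8 is its terminal carbon, with one hydrogen; C9 is the internal carbon, carrying a methylene that leads to the methyl ester.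

Two bonds form in each member: C6-C8 and C2-C9. As drawn, no bond breaks. C8-C9 is a triple bond in the alkyne and a double bond in the product. The ylide's carbon-nitrogen triple bond is a double bond in the product too, and the formal charges are gone.

Each product is a neutral five-membered ring with one nitrogen and four carbons. Going round it, the atoms run C9, C8, C6, N1, C2, and the ester side chain hangs on C9.

No structure is optimised anew for the other kind of energy: geometries and harmonic frequencies are those of B3LYP-D3(BJ)/def2-SVP; a gap is called only where it is larger than 1.0 kcal/mol; the level B3LYP-D3(BJ)/def2-SVP and the gas phase apply to every barrier here; for either member a barrier is the height above the separated molecules; a free energy here means 298.15 K and an ideal gas at 1 atm for every molecule; the free energy, unlike the electronic energy, counts that two separate molecules give up free motion to reach one saddle point.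

In electronic energy the calculation gives 4.8 kcal/mol for the 4-fluorophenyl member and 5.7 kcal/mol for the hydrogen member; the gap, 0.9 kcal/mol, is too close to call.

The barriers in free energy are 17.3 kcal/mol for the 4-fluorophenyl member and 18.7 kcal/mol for the hydrogen member; between the two lies a gap of 1.4 kcal/mol, the 4-fluorophenyl member being the lower.

From electronic energy to free energy the 4-fluorophenyl member's barrier moves by +12.5 kcal/mol and the hydrogen member's by +13.0 kcal/mol; the gap between the two, counted as the hydrogen member's barrier less the 4-fluorophenyl member's, changes from +0.9 kcal/mol to +1.4 kcal/mol, by 0.5 kcal/mol.

Over 242 counted pairs, made of 245 reactions of this class, the same change of the kind of energy moves a barrier by 12.3 kcal/mol in the median and a pair's gap by 0.5 kcal/mol, sizes without sign; eight of ten gaps move by 1.0 kcal/mol or less; of the 167 pairs whose gap is called in electronic energy, the order in free energy is the same in 147, the reverse in 1 and too close to call in 19; this pair is among those counted.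

For a further pair of this class, the gap in free energy is usually found within 1.0 kcal/mol of the gap in electronic energy; a single barrier is another matter: its median move, 12.3 kcal/mol, is at least twice the gap's, 0.5 kcal/mol; these numbers are on the change of the kind of energy alone, not on how true the harmonic treatment is.

With 0.5 kcal/mol, the move of this pair's gap lies within the allowance of 1.0 kcal/mol; the order of the two is too close to call in electronic energy and called in free energy, with the 4-fluorophenyl member the lower.

How often such an estimate holds was counted on some computed cases of the class; for further cases it may hold less often.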